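`F/[CH:6]=[CH:4]/CCC/[CH:1]=[CH:8]/[C:5](Cl)=[CH2:7]`

Chlorine sits on C5, an inner carbon of the two conjugated double bonds C8-C1 and C7-C5, and C7 is a methylene end. Fluorine sits on C6, the outer carbon of the double bond C6-C4, and a chain of three methylene groups ties C4 to C1. The step as drawn is `F/[CH:6]=[CH:4]/CCC/[CH:1]=[CH:8]/[C:5](Cl)=[CH2:7]>>F[C@@H:6]1[CH2:7][C:5](Cl)=[CH:8][C@H:1]2CCC[C@H:4]21`.

The step drawn here, read from left to right, is an intramolecular Diels-Alder reaction.

Two bonds form, C7-C6 and C1-C4. C5-C8 rises to a double bond, while C7-C5, C8-C1 and C6-C4 each drop to a single bond. The drawn product holds a six-membered ring of C1, C8, C5, C7, C6 and C4, fused at C1-C4 to a five-membered ring, with chlorine on C5 and fluorine on C6. At the saddle point the ring fusion is cis.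

How high is this saddle point above the reactant at each level, and how far does each number lie from the number at the level of the geometry? The saddle point and the minima on both sides were optimised at one level, and every other level named here is a single point on those geometries. The level is B3LYP-D3(BJ)/def2-SVP in the gas phase, the energies are given in electronic energy and a barrier is counted from the reactant at its lowest located minimum, unless something else is named.

The series opens with a barrier that comes to 25.1 kcal/mol in electronic energy above the reactant at its lowest located minimum at B3LYP-D3(BJ)/def2-SVP in the gas phase. On the same geometries, the calculation then has a barrier that comes to 30.0 kcal/mol in electronic energy above the reactant at its lowest located minimum at B3LYP/def2-SVP//B3LYP-D3(BJ)/def2-SVP in the gas phase. Next in the series stands a barrier that comes to 28.7 kcal/mol in electronic energy above the reactant at its lowest located minimum at ωB97X-D/def2-SVP//B3LYP-D3(BJ)/def2-SVP in the gas phase. A second basis set brings a barrier that comes to 31.2 kcal/mol in electronic energy above the reactant at its lowest located minimum at ωB97X-D/def2-TZVP//B3LYP-D3(BJ)/def2-SVP in the gas phase. A third basis set brings a barrier that comes to 30.0 kcal/mol in electronic energy above the reactant at its lowest located minimum at ωB97X-D/6-311+G(d,p)//B3LYP-D3(BJ)/def2-SVP in the gas phase. The series closes with a barrier that comes to 29.8 kcal/mol in electronic energy above the reactant at its lowest located minimum at ωB97M-V/def2-TZVP//B3LYP-D3(BJ)/def2-SVP in the gas phase.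

Now the reaction energies, in the same order of levels. The step opens this series with a reaction energy of -37.7 kcal/mol in electronic energy between the reactant and the product, each at its lowest located minimum at B3LYP-D3(BJ)/def2-SVP in the gas phase and a reaction energy of -34.4 kcal/mol in electronic energy between the reactant and the product, each at its lowest located minimum at B3LYP/def2-SVP//B3LYP-D3(BJ)/def2-SVP in the gas phase. Next come a reaction energy of -45.8 kcal/mol in electronic energy between the reactant and the product, each at its lowest located minimum at ωB97X-D/def2-SVP//B3LYP-D3(BJ)/def2-SVP in the gas phase and a reaction energy of -40.8 kcal/mol in electronic energy between the reactant and the product, each at its lowest located minimum at ωB97X-D/def2-TZVP//B3LYP-D3(BJ)/def2-SVP in the gas phase. The remaining two are a reaction energy of -42.5 kcal/mol in electronic energy between the reactant and the product, each at its lowest located minimum at ωB97X-D/6-311+G(d,p)//B3LYP-D3(BJ)/def2-SVP in the gas phase and a reaction energy of -41.8 kcal/mol in electronic energy between the reactant and the product, each at its lowest located minimum at ωB97M-V/def2-TZVP//B3LYP-D3(BJ)/def2-SVP in the gas phase.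

What remains is the size of each shift for the barrier, taken in the same order. The dispersion term has a number of its own: at B3LYP-D3(BJ)/def2-SVP, in electronic energy, the D3(BJ) dispersion term lowers the barrier, counted from the reactant at its lowest located minimum, by 4.9 kcal/mol. For the next level in the series, going from B3LYP-D3(BJ)/def2-SVP to ωB97X-D/def2-SVP//B3LYP-D3(BJ)/def2-SVP, in electronic energy in the gas phase, raises the barrier, counted from the reactant at its lowest located minimum, by 3.6 kcal/mol. On the second basis set, going from B3LYP-D3(BJ)/def2-SVP to ωB97X-D/def2-TZVP//B3LYP-D3(BJ)/def2-SVP, in electronic energy in the gas phase, raises the barrier, counted from the reactant at its lowest located minimum, by 6.1 kcal/mol. On the third basis set, going from B3LYP-D3(BJ)/def2-SVP to ωB97X-D/6-311+G(d,p)//B3LYP-D3(BJ)/def2-SVP, in electronic energy in the gas phase, raises the barrier, counted from the reactant at its lowest located minimum, by 4.9 kcal/mol. For the closing level of the series, going from B3LYP-D3(BJ)/def2-SVP to ωB97M-V/def2-TZVP//B3LYP-D3(BJ)/def2-SVP, in electronic energy in the gas phase, raises the barrier, counted from the reactant at its lowest located minimum, by 4.7 kcal/mol.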